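Student: What do the two molecules of this step look like, and which bonds differ between them?

Tutor: Read the groups off the drawing, `CO[C@H:6]1[CH:4]=[C:3](c2ccncc2)[C:9]1=O>>CO/[CH:6]=[CH:4]\[C:3](c1ccncc1)=[C:9]=O`: on the left, C6 bears a methoxy group and one hydrogen, C4 bears one hydrogen, C3 bears a pyridyl group joined through the ring carbon opposite the nitrogen, and C9 bears the ketone oxygen. The step drawn here, read from left to right, is an electrocyclic ring opening of a cyclobutenone to a vinylketene. The left-hand molecule is a ring of four carbon atoms holding one ketone group and one carbon-carbon double bond. The right-hand molecule is an open chain: C6 and C4 make up its vinyl part, and C3 and C9 with the oxygen make up its ketene part. C9-C6 breaks, and this opens the ring. C4-C6 rises to a double bond, C3-C4 drops to a single bond, and C9-C3 rises to a double bond. C9 is then the middle carbon of the ketene, doubly bonded to C3 on one side and to its oxygen on the other. C6 is drawn as a stereocentre on the left and as an alkene carbon on the right. Across the new double bond between C4 and C6, the methoxy group and C3 are drawn cis.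

By reaction energy is meant the difference between the reactant and the product, each at its lowest located minimum; electronic energies in the gas phase are used throughout; the geometries come from B3LYP-D3(BJ)/def2-SVP and stay the same at both levels. The reaction energy of this step is -5.7 kcal/mol at M06-2X/def2-TZVP, -3.1 kcal/mol at ωB97M-V/def2-TZVP; the shift is +2.6 kcal/mol. Within the class, over 919 counted steps, shifts run from +2.0 kcal/mol to +3.1 kcal/mol in eight cases of ten, with a median of +2.5 kcal/mol; this step is among those counted and lies inside that span. Given a further step of the class, its reaction energy at M06-2X/def2-TZVP plus 2.5 kcal/mol stands for the one at ωB97M-V/def2-TZVP; the margin is 0.6 kcal/mol, as far as that span reaches from the median; the margin tells how well the one level can stand in for the other in this class, not how accurate either is. On this step: -5.7 kcal/mol plus 2.5 kcal/mol gives -3.2 kcal/mol; the value computed at ωB97M-V/def2-TZVP is -3.1 kcal/mol, 0.1 kcal/mol away, inside the margin.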